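The bonds to be made and broken connect the labelled atoms of `C[C:1]1=[CH:4][CH2:2][C:6](=[O:8])[C@@H:5]1C>>C/[C:1]([CH:4]=[CH2:2])=[CH:5]/C.[C-:6]#[O+:8]`. As drawn, from left to right, this step is a cheletropic loss of carbon monoxide from a cyclic ketone to a diene. Two bonds break, C2-C6 and C5-C6, and these are the two ring bonds at the carbonyl carbon C6. Every other change is a change of order between atoms already bonded in the reactant, and no new connection between atoms appears.

The reactant `C[C:1]1=[CH:4][CH2:2][C:6](=[O:8])[C@@H:5]1C` is a ketone with a five-membered ring, which runs C1, C4, C2, C6, C5 and back to C1. C6 bears the carbonyl oxygen O8. C1 and C4 share the ring's carbon-carbon double bond; C1 bears a methyl group, and C4 bears one hydrogen. C2 is a methylene carbon between C4 and C6. C5 is a stereocentre between C6 and C1, and it bears a methyl group and one hydrogen. The two bonds that break differ as drawn: C2-C6 ends at a methylene carbon, and C5-C6 ends at a methyl-bearing carbon.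

The products are the open-chain diene `[CH2:2]=[CH:4]/[C:1](C)=[CH:5]\C` and carbon monoxide `[C-:6]#[O+:8]`. C2-C4 rises to a double bond, and C1-C5 rises to a double bond. C4-C1 drops to a single bond, and it now links the two double bonds. C6-O8 rises to a triple bond, and C6 and O8 depart as one molecule. C2 is now a terminal methylene end, C1 bears its methyl group at an inner position of the diene, and C5, the former stereocentre, bears its methyl group and one hydrogen at the other end.

Electronic energies in the gas phase, barriers from the reactant at its lowest located minimum; both levels on geometries from B3LYP-D3(BJ)/def2-SVP. Between M06-2X/def2-TZVP and ωB97M-V/def2-TZVP this step's barrier moves by +2.3 kcal/mol: from 58.5 kcal/mol to 60.8 kcal/mol. The class's own record, 378 steps computed alike: a median move of +2.4 kcal/mol, eight of ten from +2.0 kcal/mol to +2.7 kcal/mol: this step lies inside that span. Add the class's median to a barrier at M06-2X/def2-TZVP: in eight of ten or more of these steps the sum lay within 0.4 kcal/mol of the barrier at ωB97M-V/def2-TZVP; on a next step of the class allow for as much. This step's own sum, 60.9 kcal/mol, misses its barrier at ωB97M-V/def2-TZVP by 0.1 kcal/mol: within the allowance.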